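`Cl[C:8]#[N+:9][O-:7].CO[C:4]1=[CH:2]CCCC1=O>>CO[C@@:4]12C(=O)CCC[C@@H:2]1[O:7][N:9]=[C:8]2Cl`

`Cl[C:8]#[N+:9][O-:7].C[C:4]1=[CH:2]CCCC1=O>>C[C@:4]12C(=O)CCC[C@H:2]1[O:7][N:9]=[C:8]2Cl`

Each of the two reactions drawn here, read from left to right, is a 1,3-dipolar cycloaddition of a nitrile oxide to an alkene.

The methoxy member and the methyl member share one partner, a nitrile oxide in which C8 carries a chlorine atom and is triple-bonded to N9, and N9, formally positive, carries the formally negative O7. Each alkene is a cyclohexenone: a six-membered ring with a ketone, whose ring double bond C4-C2 stands beside the carbonyl carbon. C4 is bonded directly to that carbonyl carbon, while C2 carries one hydrogen and a ring methylene. In both reactions two bonds form, C8-C4 and O7-C2, and no bond breaks as drawn. C4-C2 drops to a single bond, and C8-N9, triple in the nitrile oxide, is a double bond in the product. The one group changed stands on C4: a methoxy group, bonded through its oxygen, in the methoxy member and a methyl group in the methyl member. It sits directly on an atom that receives a new bond. Each product has a new five-membered ring of C4, C8, N9, O7 and C2, fused to the six-membered ring along C4-C2. In this ring C8 keeps its chlorine, and the changed group remains on the ring-fusion atom C4, beside the ketone.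

No lower barrier is named where the two lie within 1.0 kcal/mol; the energies in both media rest on the geometries optimised in the gas phase; the two barriers have one kind of zero: the separated molecules; every barrier below is an electronic energy at B3LYP-D3(BJ)/def2-SVP. For the methoxy member the barrier in the gas phase is 4.8 kcal/mol, for the methyl member it is 2.7 kcal/mol; the methyl member's is the lower by 2.1 kcal/mol. In a conductor-like polarizable continuum model of acetonitrile the calculation gives 6.8 kcal/mol for the methoxy member and 4.7 kcal/mol for the methyl member, a gap of 2.1 kcal/mol with the methyl member as the lower. Set against the gas phase, the conductor-like model of acetonitrile moves the methoxy member's barrier by +2.0 kcal/mol and the methyl member's by +2.0 kcal/mol; the gap, the methyl member's barrier less the methoxy member's, stays at -2.1 kcal/mol: no move, to the tenth. With 781 pairs of 884 reactions of this class counted, the sizes of the moves have these medians: 1.6 kcal/mol for a barrier, 0.3 kcal/mol for a gap; for eight of ten gaps the move is 0.7 kcal/mol or less; the order that is called in the gas phase, in 445 pairs, stands in the conductor-like model of acetonitrile in 388, is turned round in 1 and is too close to call in 56; the count holds this pair too. For a further pair of this class, carry the gap over from the gas phase to the conductor-like model of acetonitrile unchanged and allow 0.7 kcal/mol, which covers eight cases of ten; against a gap's 0.3 kcal/mol, a barrier's own median move is 1.6 kcal/mol: twice as much or more; these numbers leave aside how near the continuum model comes to the truth. This pair's gap moves by 0.0 kcal/mol, within the 0.7 kcal/mol that eight of ten keep; the methyl member has the lower barrier in the gas phase and in the conductor-like model of acetonitrile alike: the order holds.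

How often such an estimate holds was counted on some computed cases of the class; for further cases it may hold less often.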